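`C/[N:7]=[C:3](\C)[O:4][c:1]1cccc(C(F)F)c1`

The bond to make is C1-N7 and the bond to break is C1-O4, in the step drawn as `C/[N:7]=[C:3](\C)[O:4][c:1]1cccc(C(F)F)c1>>C[N:7]([C:3](C)=[O:4])[c:1]1cccc(C(F)F)c1`. The step drawn here, read from left to right, is a Chapman rearrangement.

On the left stands an aryl imidate. Its nitrogen, N7, carries a methyl group and is joined to C3 by a double bond. C3 carries a methyl group of its own and a single bond to O4, and O4 links C3 to C1, a carbon of a six-membered benzene ring. That ring has one other substituent, a difluoromethyl group, which stands meta to C1. On the right stands an amide with the same atoms in a new arrangement. N7 now has three carbon neighbours: its methyl carbon, C3 and the ring carbon C1. C3 is the carbonyl carbon of an acetyl group, and O4 is its oxygen, bonded to no other atom. On the way to that amide, O4-C3 rises to a double bond and C3-N7 drops to a single bond. The reacting ring carbon C1 bears no hydrogen on either side: it has two ring neighbours, and its third partner is O4 on the left and N7 on the right.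

Both levels are run on one set of geometries, from B3LYP-D3(BJ)/def2-SVP; by reaction energy is meant the difference between the reactant and the product, each at its lowest located minimum; the comparison is of electronic energies in the gas phase. The reaction energy of this step is -18.5 kcal/mol at B3LYP/def2-SVP, -20.8 kcal/mol at B3LYP-D3(BJ)/def2-SVP; that is a shift of -2.3 kcal/mol. Among the 151 steps counted for this class, shifts run from -3.4 kcal/mol to -1.7 kcal/mol in eight cases of ten, with a median of -2.4 kcal/mol; this step is among those counted and lies inside that span. For a further step in this class, take 2.4 kcal/mol off the value at B3LYP/def2-SVP, and the result estimates that step's reaction energy at B3LYP-D3(BJ)/def2-SVP, allowing 1.0 kcal/mol, that span's farthest reach from its median; the margin is on the shift between the two levels alone, not on how accurate either level is. Applied to this step, the rule turns -18.5 kcal/mol into -20.9 kcal/mol (less 2.4 kcal/mol); at B3LYP-D3(BJ)/def2-SVP the calculation gives -20.8 kcal/mol, a gap of 0.1 kcal/mol, inside the margin.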